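`C[C:8]1(C)[C:6](=O)[O:7][C@@H:5]1C1OCCO1`

Two methyl groups on C8 and a dioxolane ring on the neighbouring C5 are the substituents that the drawing places on the reacting carbons, and the reaction as drawn is `C[C:8]1(C)[C:6](=O)[O:7][C@@H:5]1C1OCCO1>>C[C:8](C)=[CH:5]C1OCCO1.O=[C:6]=[O:7]`. As drawn, from left to right, this step is a loss of carbon dioxide from a beta-lactone ([2+2] cycloreversion to an alkene).

The reactant `C[C:8]1(C)[C:6](=O)[O:7][C@@H:5]1C1OCCO1` is built around a four-membered ring of three carbons and one oxygen, with C8, C6, O7 and C5 in that sequence around it. C6 is the carbonyl carbon of the lactone: it carries an exocyclic oxygen by a double bond and is joined by single bonds to the ring oxygen O7 and to C8. C8 is a quaternary carbon, and its four single bonds go to the two methyl groups, to C6 and to C5. C5 carries one hydrogen, O7, C8 and the dioxolane ring, and it is the stereocentre marked in the drawing. The dioxolane ring has five members, two oxygens and three carbons, and it is attached to C5 through the ring carbon that carries both oxygens.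

Two bonds of the four-membered ring break: C8-C6 and C5-O7. C8-C5 rises to a double bond, and O7-C6 rises to a double bond. What is new in `C[C:8](C)=[CH:5]C1OCCO1` is the alkene between C8 and C5: C8 now bears the two methyl groups as its substituents, and C5 bears its hydrogen and the dioxolane ring. The second product, `O=[C:6]=[O:7]`, is carbon dioxide, in which C6 bears two double bonds to oxygen, one of them to O7.

Electronic energies in the gas phase, barriers from the reactant at its lowest located minimum; both levels on geometries from B3LYP-D3(BJ)/def2-SVP. Between B3LYP/def2-SVP and B3LYP-D3(BJ)/def2-SVP this step's barrier moves by -1.2 kcal/mol: from 40.1 kcal/mol to 38.9 kcal/mol. The class's own record, 166 steps computed alike: a median move of -0.8 kcal/mol, eight of ten from -1.3 kcal/mol to -0.5 kcal/mol: this step lies inside that span. The barrier at B3LYP/def2-SVP with the class's median added came within 0.5 kcal/mol of the barrier at B3LYP-D3(BJ)/def2-SVP in eight of ten or more of these steps: allow for as much on a next step of the class. For this step the sum is 39.3 kcal/mol and the barrier at B3LYP-D3(BJ)/def2-SVP 38.9 kcal/mol: 0.4 kcal/mol apart, within the allowance.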